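`[BH3-:7][NH3+:3].COC[C:9](c1ccc(C#N)cc1)=[O:5]>>[BH2:7][NH2:3].COC[C@H:9](c1ccc(C#N)cc1)[OH:5]`

`[BH3-:7][NH3+:3].COC[C:9](c1ccc(F)cc1)=[O:5]>>[BH2:7][NH2:3].COC[C@@H:9](c1ccc(F)cc1)[OH:5]`

Read from left to right, both reactions drawn here are of one class: each is a transfer of two hydrogens from an amine borane to a carbonyl group.

Both reactions start from one reducing partner, ammonia borane, in which B7 and N3 are joined by a single bond, with a formal negative charge on boron and a formal positive charge on nitrogen. B7 carries three hydrogens, among them H7, and N3 carries three hydrogens, among them H3. The second molecule in each reaction is a ketone: the carbonyl carbon C9 is double-bonded to O5 and also carries a methoxymethyl group and a substituted phenyl ring. In the 4-cyanophenyl member and the 4-fluorophenyl member alike, H7 passes from boron to carbon: B7-H7 breaks and H7-C9 forms. H3 passes from nitrogen to oxygen: H3-N3 breaks and H3-O5 forms. C9-O5 drops to a single bond. The one change between the reactions lies in the phenyl ring on C9, which is an atom that gains a bond. The ring carbon para to the point of attachment bears a cyano group in the 4-cyanophenyl member and a fluorine atom in the 4-fluorophenyl member; this substituent stands further off from the reacting atoms, separated from C9 by the ring. Each reaction gives aminoborane, with two hydrogens on B7 and two on N3, and a secondary alcohol, in which C9 bears the former H7, the hydroxyl oxygen O5, the methoxymethyl group and the substituted ring.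

The geometries come from B3LYP-D3(BJ)/def2-SVP for both levels; which barrier is the lower is said only for gaps over 1.0 kcal/mol; the two barriers have the same kind of zero: the separated molecules; the numbers compared are electronic energies in the gas phase. At M06-2X/def2-TZVP one finds a barrier of 3.5 kcal/mol for the 4-cyanophenyl member and of 5.2 kcal/mol for the 4-fluorophenyl member; between the two lies a gap of 1.7 kcal/mol, the 4-cyanophenyl member being the lower. The 4-cyanophenyl member comes to a barrier of 5.1 kcal/mol at ωB97M-V/def2-TZVP, the 4-fluorophenyl member to one of 6.9 kcal/mol, a gap of 1.8 kcal/mol with the 4-cyanophenyl member as the lower. The barriers move by +1.6 kcal/mol for the 4-cyanophenyl member and by +1.7 kcal/mol for the 4-fluorophenyl member between M06-2X/def2-TZVP and ωB97M-V/def2-TZVP; with its sign, as the 4-fluorophenyl member's barrier less the 4-cyanophenyl member's, the gap reads +1.7 kcal/mol and then +1.8 kcal/mol: a move of 0.1 kcal/mol. Among 85 counted pairs that 88 reactions of the class form, the median size of a barrier's move is 1.9 kcal/mol, that of a gap's move 0.2 kcal/mol; 0.3 kcal/mol or less is the move of eight gaps in ten; the order that is called at M06-2X/def2-TZVP, in 49 pairs, stands at ωB97M-V/def2-TZVP in 48, is turned round in none and is too close to call in 1; this pair is one of those counted. Where a further pair of the class comes in, the gap at ωB97M-V/def2-TZVP is usually found within 0.3 kcal/mol of the gap at M06-2X/def2-TZVP; the barriers themselves move at least twice as far: 1.9 kcal/mol in the median against 0.2 kcal/mol; how true either level is lies outside these numbers. For this pair the gap's move is 0.1 kcal/mol: within the 0.3 kcal/mol that covers eight cases of ten; the order of the two holds, with the 4-cyanophenyl member the lower at M06-2X/def2-TZVP as at ωB97M-V/def2-TZVP.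

How often such an estimate holds was counted on some computed cases of the class; for further cases it may hold less often.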